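How close can a forecast made from the structures alone come to this transition state and its barrier?

Let us begin with what the forecaster had in front of it. The forecaster saw the drawn structures and the bonds that change; it saw no number of the calculation. You and I can start from the same drawing: `O=C1CC[N+:1](=[CH2:9])[N-:7]1.CC(=O)[C:2](C)=[CH2:4]>>CC(=O)[C@@:2]1(C)[N:7]2C(=O)CC[N:1]2[CH2:9][CH2:4]1`. As drawn, from left to right, this step is a 1,3-dipolar cycloaddition of an azomethine imine to an alkene. Partner A is `[CH2:9]=[N+:1]1CCC(=O)[N-:7]1`, which bears N1, N7 and C9, and partner B is `[CH2:4]=[C:2](C)C(C)=O`, which bears C2 and C4.

Read the drawing slowly. Partner A is built on a five-membered ring that holds a carbonyl group. N1 in that ring carries the formal positive charge and is double-bonded to the methylene carbon C9. N7, its neighbour, carries the formal negative charge and is joined to the carbonyl carbon. Partner B is an open chain: C2 bears a methyl group and an acetyl group, and it is double-bonded to the terminal methylene carbon C4. Now the product. C9-C4 forms and N7-C2 forms. C9-N1 drops to a single bond. C4-C2 drops to a single bond as well.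

From here the forecaster reasoned step by step. The forecaster judged that the methylene end C9 would attack the open end C4. The forecaster expected C9-C4 to be the main orbital contact, so that bond should be well developed at the transition state. The forecaster reasoned that N7-C2 would trail because C2 would already carry the methyl and acetyl groups. The forecaster pictured C9-C4 as clearly the shorter contact at the transition state. The forecaster thought the barrier would be pushed up by the quaternary carbon that C2 would become. The forecaster assumed that the alkene would be only moderately activated. The forecaster argued that N7 would give up some stabilisation of its negative charge on bonding. The forecaster concluded that the transition state would be central, with one bond clearly in front and the new ring far from its final geometry.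

Now the calculation, one item at a time, starting with the two contacts. The optimised structure has a C9-C4 distance of 2.03 Å at the transition state. The forecast of 2.15 Å for C9-C4 came out 0.12 Å too long, which counts as a hit. At the nitrogen end the same structure has an N7-C2 distance of 2.54 Å. The forecast of 2.50 Å for N7-C2 came out 0.04 Å too short, which counts as a hit. For scale, the path closes with a C9-C4 distance of 1.54 Å at the product end of the path and an N7-C2 distance of 1.46 Å.

Next comes the question of how much bond exists at the saddle point. The charges are IAO charges and the bond orders are of Wiberg's kind, in the IAO basis, at B3LYP-D3(BJ)/def2-SVP. The forming bonds show a C9-C4 bond order of 0.47 at the transition state and an N7-C2 bond order of 0.17. The two drawn double bonds show a C9-N1 bond order of 1.32 and a C4-C2 bond order of 1.44. In terms of progress, C9-C4 has made 46% of its change in bond order, and N7-C2 has made 16% of its change in bond order. The two forming bonds have made 31% of their change in bond order on average, and the structure has a synchronicity of 0.53 at the transition state. The blind forecast that the transition state would be central does not hold: the transition state is early. As for the course of the path, the path runs in two stages through a single transition state, with no minimum between them. Between the partners, partner A has given up 0.08 e of charge at the transition state, and partner B has taken up 0.08 e of charge at the transition state.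

That leaves the energies. Unless something else is named, barriers are counted from the complex of the two partners and given in free energy (low modes after Grimme, 1 M), in the gas phase, at ωB97M-V/def2-TZVP//B3LYP-D3(BJ)/def2-SVP. For the whole step the path shows a reaction energy that comes to -24.1 kcal/mol in free energy (low modes after Grimme, 1 M) between the minima at the two ends of the path at ωB97M-V/def2-TZVP//B3LYP-D3(BJ)/def2-SVP in the gas phase. For the climb, the calculation gives a 14.5 kcal/mol barrier in free energy (low modes after Grimme, 1 M) above the complex of the two partners at ωB97M-V/def2-TZVP//B3LYP-D3(BJ)/def2-SVP in the gas phase. The blind forecast of 21.0 kcal/mol for the barrier in free energy (low modes after Grimme, 1 M) above the complex of the two partners at ωB97M-V/def2-TZVP//B3LYP-D3(BJ)/def2-SVP in the gas phase came out 6.5 kcal/mol too high.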